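I read the drawing before anything else. The two dienes are `[CH2:2]=[CH:1][C:6](=[CH2:4])C` and `[CH2:2]=[CH:1][C:6](=[CH2:4])Br`. The alkene in both reactions is `N#C/[CH:7]=[CH:5]/Cl`. I label the diene chain C2, C1, C6, C4. The alkene carbons are C5 and C7. C5 bears the chlorine. C7 bears the cyano group. Two bonds form: C2-C5 and C4-C7. That closes a ring of six carbons, drawn for the methyl member as `C[C:6]1=[CH:1][CH2:2][C@@H:5](Cl)[C@H:7](C#N)[CH2:4]1`. In the product, C1-C6 is the double bond of the ring, and C2-C1, C6-C4 and C5-C7 are single bonds.

The one change sits on C6: a methyl group in one member, a bromine in the other. C6 stays bonded to that group throughout. It is joined to C1 on one side and to C4 on the other. C4 is an atom that gains a bond. So the varied group stands on the neighbour of C4.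

What should the change do? The forecaster pictured the diene supplying electrons to the cyano-activated alkene. The forecaster reasoned that a richer diene would have a lower barrier. It expected the methyl group to release electrons into the diene and to put extra density on C4. It expected bromine to remove density overall and to leave a poorer partner for the alkene. It thought the pairing of C4 with the cyano-bearing C7 would mute the benefit of the methyl group somewhat. The forecaster concluded that the methyl member would have the lower barrier, and it guessed a size for the gap as well.

For the energies, unless something else is named, an energy here is an electronic energy at ωB97M-V/def2-TZVP on geometries from B3LYP-D3(BJ)/def2-SVP in the gas phase, and a barrier is counted from the separated molecules. On the order of the two members, the blind forecast that the methyl member would have the lower barrier holds: the barrier in electronic energy above the separated molecules at ωB97M-V/def2-TZVP//B3LYP-D3(BJ)/def2-SVP in the gas phase for the methyl member, 20.0 kcal/mol, is lower than that for the bromo member, 21.4 kcal/mol. In the calculation, the barrier in electronic energy above the separated molecules at ωB97M-V/def2-TZVP//B3LYP-D3(BJ)/def2-SVP in the gas phase of the bromo member lies 1.4 kcal/mol above that of the methyl member. On the size of that gap, the blind forecast of 1.5 kcal/mol for the gap by which the methyl member would lie below the other, both barriers taken in electronic energy above the separated molecules at ωB97M-V/def2-TZVP//B3LYP-D3(BJ)/def2-SVP in the gas phase, came out 0.1 kcal/mol too large, which counts as a hit.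

Next I look at the transition states. I take the endo one of each member. For them I use bond orders: the bond orders are of Wiberg's kind, in the IAO basis, at B3LYP-D3(BJ)/def2-SVP. C4-C7 is the new bond beside the varied group. I ask about it, then about C2-C5, the other new bond. I also ask about the pair as a whole. The two members are about the same in the mean share of their change in bond order that the two forming bonds have made, the share of its change in bond order that C2-C5 has made and the share of its change in bond order that C4-C7 has made, all at the transition state.

Where does each saddle point stand on the path? The transition state is early in both members. Now the bromo member alone, with its two new bonds. At the transition state of the bromo member, C2-C5 and C4-C7 are about equally far along. How evenly do the bonds change in each member? The synchronicity at the transition state of the methyl member, 0.90, is smaller than that at the transition state of the bromo member, 0.96.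

Where does the step end? The reaction energy in electronic energy between the separate, relaxed molecules of the two sides at ωB97M-V/def2-TZVP//B3LYP-D3(BJ)/def2-SVP in the gas phase for the methyl member, -49.5 kcal/mol, and that for the bromo member, -50.0 kcal/mol, are about the same.

One more look at the barriers closes my check. The barrier in electronic energy above the separated molecules at B3LYP-D3(BJ)/def2-SVP in the gas phase for the methyl member, 13.3 kcal/mol, is lower than that for the bromo member, 15.0 kcal/mol.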